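`C[B:2](C)[C@H:4]1[CH:7]=[CH:6][C:5](C2CC2)=[CH:9]1`

Let us start with what sits on the ring. We have a five-membered carbon ring, and C4 is its one saturated carbon. C4 carries the dimethylboryl group and has C7 and C9 as its ring neighbours. C7 is double-bonded to C6, C9 is double-bonded to C5, and C5 carries a cyclopropyl group. The boron therefore stands next to both ends of the diene, while the cyclopropyl group stands on an inner diene carbon. Here is the step on the board: `C[B:2](C)[C@H:4]1[CH:7]=[CH:6][C:5](C2CC2)=[CH:9]1>>C[B:2](C)[C@@H:7]1[CH:4]=[CH:9][C:5](C2CC2)=[CH:6]1`. Reading across, B2-C4 breaks and B2-C7 forms. In the same step, C4-C9 rises to a double bond and C7-C6 drops to a single bond. C6-C5 rises to a double bond, and C5-C9 drops to a single bond.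

As drawn, from left to right, this step is a [1,5]-sigmatropic shift of a boryl group around a cyclopentadiene ring. The two sides of this step are mirror images of one molecule, which a drawing without stereo marks does not show: the step is degenerate.

The forecaster reasoned that the empty p orbital on boron would make the shift easy. The forecaster pictured a half-bridged transition state over C4 and C7. It reasoned that the two methyl groups would not quench that bridging. The forecaster expected a barrier typical of boryl migration on such a ring. The forecaster argued that the cyclopropyl group would stand two bonds from the saturated ring carbon on each side. It expected the same substitution pattern at both ends, and it expected reactant and product to lie level in energy.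

So much for the drawing, and now we need a common footing. Energies are given in electronic energy at ωB97M-V/def2-TZVP//B3LYP-D3(BJ)/def2-SVP in the gas phase, unless something else is named, and a barrier is counted from the reactant at its lowest located minimum. For the climb itself, the calculation arrives at a 4.9 kcal/mol barrier in electronic energy above the reactant at its lowest located minimum at ωB97M-V/def2-TZVP//B3LYP-D3(BJ)/def2-SVP in the gas phase. The blind forecast of 12.0 kcal/mol for the barrier in electronic energy above the reactant at its lowest located minimum at ωB97M-V/def2-TZVP//B3LYP-D3(BJ)/def2-SVP in the gas phase lies 7.1 kcal/mol over the calculated value.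

Let us walk along the kinds of energy, starting from that bare electronic value. With zero-point energy included, we write down a 4.7 kcal/mol barrier in electronic energy with zero-point energy above the reactant at its lowest located minimum at ωB97M-V/def2-TZVP//B3LYP-D3(BJ)/def2-SVP in the gas phase. The enthalpy of activation is the heat content of the saddle point minus that of the reactant, with zero-point and thermal energy counted in at both points. On that footing, the board carries a 4.3 kcal/mol barrier in enthalpy above the reactant at its lowest located minimum at ωB97M-V/def2-TZVP//B3LYP-D3(BJ)/def2-SVP in the gas phase. Free energy comes next, and here we note a 5.6 kcal/mol barrier in free energy (harmonic, 1 atm) above the reactant at its lowest located minimum at ωB97M-V/def2-TZVP//B3LYP-D3(BJ)/def2-SVP in the gas phase. Treating the low modes after Grimme, we have a 5.3 kcal/mol barrier in free energy (low modes after Grimme, 1 atm) above the reactant at its lowest located minimum at ωB97M-V/def2-TZVP//B3LYP-D3(BJ)/def2-SVP in the gas phase. Moving to the molar standard state, the harmonic treatment gives a 5.6 kcal/mol barrier in free energy (harmonic, 1 M) above the reactant at its lowest located minimum at ωB97M-V/def2-TZVP//B3LYP-D3(BJ)/def2-SVP in the gas phase. The Grimme treatment on that standard state gives a 5.3 kcal/mol barrier in free energy (low modes after Grimme, 1 M) above the reactant at its lowest located minimum at ωB97M-V/def2-TZVP//B3LYP-D3(BJ)/def2-SVP in the gas phase.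

Now we look at where the step leads. The path ends at a 0.5 kcal/mol reaction energy in electronic energy between the minima at the two ends of the path at ωB97M-V/def2-TZVP//B3LYP-D3(BJ)/def2-SVP in the gas phase. The geometry level gives a 0.5 kcal/mol reaction energy in electronic energy between the minima at the two ends of the path at B3LYP-D3(BJ)/def2-SVP in the gas phase. The separated molecules give a 0.0 kcal/mol reaction energy in electronic energy between the separate, relaxed molecules of the two sides at ωB97M-V/def2-TZVP//B3LYP-D3(BJ)/def2-SVP in the gas phase. The blind forecast of 0.0 kcal/mol for the reaction energy in electronic energy between the separate, relaxed molecules of the two sides at ωB97M-V/def2-TZVP//B3LYP-D3(BJ)/def2-SVP in the gas phase is exactly the calculated value and counts as a hit.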